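Before any number, what do the drawings settle? The ethyl member is `[CH2:2]=[S+:3][O-:4].CC/[CH:9]=[CH:8]/C=O>>CC[C@H:9]1[CH2:2][S:3][O:4][C@@H:8]1C=O`. The methoxy member is `[CH2:2]=[S+:3][O-:4].CO/[CH:9]=[CH:8]/C=O>>CO[C@@H:9]1[CH2:2][S:3][O:4][C@H:8]1C=O`. Both start from `[CH2:2]=[S+:3][O-:4]`. In both, the second molecule carries an aldehyde group on C8, and the group on C9 is the one change: ethyl in one, methoxy in the other. The varied group therefore stands directly on an atom that gains a bond, and the aldehyde group stands on the other carbon of the same double bond. C2-C9 forms, O4-C8 forms, and the atoms C2, S3, O4, C8 and C9 close a ring of five. C2-S3 and C9-C8 each drop to a single bond.

What should the change do? The forecaster reasoned that the barrier would depend mainly on how electrophilic C9 would be toward C2. It thought the ethyl group would be close to a spectator. It reasoned that the methoxy lone pair would push electron density through the alkene into the carbonyl. It expected the conjugation of that lone pair to be lost as C9 pyramidalized. The forecaster concluded that the ethyl member would have the lower barrier and guessed the gap between the two.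

For the energies, energies are given in electronic energy at ωB97M-V/def2-TZVP//B3LYP-D3(BJ)/def2-SVP in the gas phase, unless something else is named, and a barrier is counted from the separated molecules. On the direction of the difference, the blind forecast that the ethyl member would have the lower barrier holds: the barrier in electronic energy above the separated molecules at ωB97M-V/def2-TZVP//B3LYP-D3(BJ)/def2-SVP in the gas phase for the methoxy member, 24.2 kcal/mol, is higher than that for the ethyl member, 18.7 kcal/mol. The blind forecast of 3.0 kcal/mol for the gap by which the ethyl member would lie below the other, both barriers taken in electronic energy above the separated molecules at ωB97M-V/def2-TZVP//B3LYP-D3(BJ)/def2-SVP in the gas phase, came out 2.5 kcal/mol too small. The barrier in electronic energy above the separated molecules at ωB97M-V/def2-TZVP//B3LYP-D3(BJ)/def2-SVP in the gas phase of the methoxy member lies 5.5 kcal/mol above that of the ethyl member.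

A barrier alone leaves open what happens at each transition state, and that has to be asked bond by bond. Any share of a bond's change needs its terms fixed: bond orders are Wiberg bond orders in the IAO basis and charges are IAO charges, at B3LYP-D3(BJ)/def2-SVP. The bond to ask about is C2-C9, the one forming on the carbon that carries the varied group. The share of its change in bond order that C2-C9 has made at the transition state of the ethyl member, 48%, is smaller than that at the transition state of the methoxy member, 56%. Is that bond the one further along within each member? At the transition state of the ethyl member, C2-C9 is further along than O4-C8, and at the transition state of the methoxy member, C2-C9 is further along than O4-C8. What of O4-C8, and of the atoms C2 and O4 at the ends of the small molecule? The two members are about the same in the share of its change in bond order that O4-C8 has made, the charge on C2 and the charge on O4, all at the transition state.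

Where does each step end, once the ring has closed? The reaction energy in electronic energy between the separate, relaxed molecules of the two sides at ωB97M-V/def2-TZVP//B3LYP-D3(BJ)/def2-SVP in the gas phase for the methoxy member, -25.4 kcal/mol, is higher than that for the ethyl member, -32.2 kcal/mol. How does the geometry's own level treat the pair? The barrier in electronic energy above the separated molecules at B3LYP-D3(BJ)/def2-SVP in the gas phase for the methoxy member, 11.4 kcal/mol, is higher than that for the ethyl member, 6.6 kcal/mol.

One question remains: what charge sits on the two carbons of the old double bond? C9 comes up for the varied group it carries. The charge on C9 at the transition state of the ethyl member, -0.09 e, is more negative than that at the transition state of the methoxy member, 0.10 e. And at its neighbour C8, which carries the aldehyde group? The charge on C8 at the transition state of the methoxy member, -0.20 e, is more negative than that at the transition state of the ethyl member, -0.15 e. Does the charge on C8 at the transition state go along with the barrier here? In this pair the lower barrier in electronic energy above the separated molecules at ωB97M-V/def2-TZVP//B3LYP-D3(BJ)/def2-SVP in the gas phase goes with the less negative charge on C8 at the transition state.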